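`C/[N:2]=[N+:5](\C)[N-:7]C(=O)C(F)(F)F.c1csc([C:8]#[CH:4])c1>>C[N:2]1[N:5](C)[N:7](C(=O)C(F)(F)F)[CH:4]=[C:8]1c1cccs1`

`CC(=O)[N-:7]/[N+:5](C)=[N:2]/C.c1csc([C:8]#[CH:4])c1>>CC(=O)[N:7]1[N:5](C)[N:2](C)[C:8](c2cccs2)=[CH:4]1`

As drawn, from left to right, either reaction is a 1,3-dipolar cycloaddition of an azimine to an alkyne.

Same in both the trifluoroacetyl member and the acetyl member: the alkyne partner, a thiophene ring carrying a terminal alkyne at the ring carbon next to sulfur. C8 is the alkyne carbon bonded to that ring, and C4 is the terminal alkyne carbon with its hydrogen. Also the same: the three-nitrogen chain of the azimine, N2, N5 and N7 in a row. N2 has a methyl group and is drawn double-bonded to N5. N5 has the second methyl group and the formal positive charge. N7, at the other end of the chain, has the formal negative charge.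

Bond changes, the same for both: N2-C8 forms and N7-C4 forms. N2-N5 drops to a single bond, and C8-C4 drops to a double bond. No bond breaks as drawn.

Now the one difference, the group on N7. It is a trifluoroacetyl group in the trifluoroacetyl member and an acetyl group in the acetyl member. Its carbonyl carbon is bonded straight to N7, so the changed group sits on a reacting atom, one that takes a new bond. The two groups differ at the carbon beyond the carbonyl: a trifluoromethyl group in one, a plain methyl group in the other.

Products: a neutral ring of five atoms, N2, N5, N7, C4 and C8, with the double bond between C4 and C8. The thiophene ring stays on C8, the methyl groups on N2 and N5, and the acyl group on N7.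

The geometries come from B3LYP-D3(BJ)/def2-SVP for both levels; the numbers compared are electronic energies in the gas phase; either member's barrier starts from the separated molecules; which barrier is the lower is said only for gaps over 1.0 kcal/mol.

The trifluoroacetyl member's barrier stands at 13.9 kcal/mol and the acetyl member's at 12.6 kcal/mol at M06-2X/def2-TZVP; the acetyl member's is the lower by 1.3 kcal/mol.

At ωB97M-V/def2-TZVP one finds a barrier of 12.1 kcal/mol for the trifluoroacetyl member and of 11.4 kcal/mol for the acetyl member: 0.7 kcal/mol apart, and so too close to call.

Between M06-2X/def2-TZVP and ωB97M-V/def2-TZVP the two barriers move by -1.8 kcal/mol (the trifluoroacetyl member) and -1.2 kcal/mol (the acetyl member): the gap (the acetyl member's barrier less the trifluoroacetyl member's) goes from -1.3 kcal/mol to -0.7 kcal/mol and so moves by 0.6 kcal/mol.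

With 570 pairs of 377 reactions of this class counted, the same change of level moves a barrier by 1.0 kcal/mol in the median and a pair's gap by 0.4 kcal/mol, sizes without sign; eight of ten gaps move by 0.8 kcal/mol or less; of the 402 pairs whose gap is called at M06-2X/def2-TZVP, the order at ωB97M-V/def2-TZVP is the same in 358, the reverse in none and too close to call in 44; this pair is among those counted.

Should a further pair of this class come up, the gap at M06-2X/def2-TZVP stands for the gap at ωB97M-V/def2-TZVP, give or take 0.8 kcal/mol in eight cases of ten; a barrier by itself moves by 1.0 kcal/mol in the median, at least twice as far as a gap (0.4 kcal/mol); what is counted is what the change of level does to a pair's gap, not the error of either level.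

Here the gap moves by 0.6 kcal/mol, which is within the allowance of 0.8 kcal/mol; the pair's order, called at M06-2X/def2-TZVP, comes too close to call at ωB97M-V/def2-TZVP.

How often such an estimate holds was counted on some computed cases of the class; for further cases it may hold less often.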